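Student: If I swap the nitro group on the alkene for a cyano group and keep the diene as it is, what happens to the barrier?

Start with the drawings. The diene is `FC(F)(F)[C:3]([CH:5]=[CH2:1])=[CH2:8]` in both cases. Its trifluoromethyl group sits on C3, an inner carbon that takes no new bond but stands next to C8, which does. The partner is `C/[CH:6]=[CH:2]/[N+](=O)[O-]` in the nitro member and `C/[CH:6]=[CH:2]/C#N` in the cyano member. In each, a methyl group sits on C6 and the varied group sits on C2. The change is made directly on an atom that takes a new bond. C1-C6 forms and C8-C2 forms, and the product is a cyclohexene.

Now to what the structures alone suggest. The forecaster reasoned that the trifluoromethyl group would leave the diene a weak donor. It reasoned that the pairing should then depend on the pull of the group on C2. The forecaster judged the nitro group the stronger acceptor of the pair, and it expected that group to bring the empty orbital of the alkene closer to the filled orbital of the diene. The forecaster expected the nitro member to have the lower barrier, and it expected no huge gap.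

A word on conventions before any energy: unless something else is named, an energy here is an electronic energy at ωB97M-V/def2-TZVP on geometries from B3LYP-D3(BJ)/def2-SVP in the gas phase, and a barrier is counted from the separated molecules. On the direction, the blind forecast that the nitro member would have the lower barrier holds: the barrier in electronic energy above the separated molecules at ωB97M-V/def2-TZVP//B3LYP-D3(BJ)/def2-SVP in the gas phase for the cyano member, 21.3 kcal/mol, is higher than that for the nitro member, 17.4 kcal/mol. Between the two members, the barrier in electronic energy above the separated molecules at ωB97M-V/def2-TZVP//B3LYP-D3(BJ)/def2-SVP in the gas phase of the cyano member lies 3.9 kcal/mol above that of the nitro member. The blind forecast of 3.0 kcal/mol for the gap by which the nitro member would lie below the other, both barriers taken in electronic energy above the separated molecules at ωB97M-V/def2-TZVP//B3LYP-D3(BJ)/def2-SVP in the gas phase, came out 0.9 kcal/mol too small, which counts as a hit.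

Next, look at each saddle point, where the reacting atoms form a ring of six atoms, endo in both members. The varied group stands on C2. The bond to ask about is C8-C2, set against C1-C6. In the optimised structure, C8-C2 at the transition state of the nitro member, 2.34 Å, is longer than C1-C6, 2.21 Å. With the other group in place, C1-C6 at the transition state of the cyano member, 2.20 Å, is shorter than C8-C2, 2.32 Å. One more convention is needed here: bond orders are Wiberg bond orders in the IAO basis, at B3LYP-D3(BJ)/def2-SVP. Side by side, the two members are about the same in the C1-C6 distance, the C8-C2 distance, the mean share of their change in bond order that the two forming bonds have made and the synchronicity, all at the transition state. As to the place along the path, the transition state is early in both members.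

Then the end of the step, the ring as made: the reaction energy in electronic energy between the separate, relaxed molecules of the two sides at ωB97M-V/def2-TZVP//B3LYP-D3(BJ)/def2-SVP in the gas phase for the cyano member, -48.4 kcal/mol, is higher than that for the nitro member, -51.6 kcal/mol.

The same question can be put at the level of the geometries themselves, where the barrier in electronic energy above the separated molecules at B3LYP-D3(BJ)/def2-SVP in the gas phase for the cyano member, 15.1 kcal/mol, is higher than that for the nitro member, 10.4 kcal/mol.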